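`[Au+:8]<-1(<-[C:3]2N(C=CN2c2c(cc(cc2C)C)C)c2c(C)cc(cc2C)C)<-[C:1](C[NH:4][C:2](=[O:6])C[C@@H]2n3cccc3C(=O)NC2=[O:7])#[CH:5]1`

The organic partner is a propargylic secondary amide, held side-on on gold through its terminal alkyne, C1-C5. The amide nitrogen carries H4, and the acyl carbon C2 links through a methylene to a stereocentre in a six-membered imide ring fused to a pyrrole, with O7 on one of that ring's carbonyl carbons. The step reads as follows: `[Au+:8]<-1(<-[C:3]2N(C=CN2c2c(cc(cc2C)C)C)c2c(C)cc(cc2C)C)<-[C:1](C[NH:4][C:2](=[O:6])C[C@@H]2n3cccc3C(=O)NC2=[O:7])#[CH:5]1>>[Au:8](<-[C:3]1N(C=CN1c1c(C)cc(C)cc1C)c1c(C)cc(C)cc1C)/[CH:5]=[C:1]1\C[NH+:4]=[C:2]([O:6]1)C[C@@H]1n2cccc2C(NC1=[O:7])=O`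

An arrow shows a ligand atom that lends electrons to the metal, and arrows from neighbouring carbons stand together for one side-on hold. At the start Au8 bears a dimesityl imidazolylidene carbene, and the alkyne carbons C1 and C5 complete what sits on the metal. Both energies and geometries stem from a neural network potential named OrbMol v2. The system is a cation with one charge, treated without a counterion. This is one step of the cycle, from a complex taken as already formed. In the drawing C1-O6 forms, and Au8-C1 breaks. What happens here is the closure of a five-membered ring by an amide oxygen on a gold-bound alkyne. In the final form the new ring holds C1, O6, C2, the amide nitrogen and the methylene, and gold stays on C5 as a vinyl group.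

The forecaster had the structures, the type of step, the method and a remark on the start, but no number. The forecaster reasoned that the carbene, a strong donor with mesityl flanks, held a linear cation that drew electron density from the alkyne while leaving it only moderately electrophilic. With a terminal alkyne, gold was taken to slip toward C5, leaving C1 the more positive carbon and the natural site of attack. The forecaster judged the amide oxygen O6 a strong neutral nucleophile that needed little rotation, and it assigned most of the cost to bending the alkyne and slipping gold, which made for a low barrier despite the strained angle of approach. The step was judged clearly downhill, as a new carbon-oxygen sigma bond and a strong gold-vinyl bond came with charge spread over an iminium-like ring, and the acidic H4 might gain contact with a carbonyl such as O7. A low barrier and an exothermic step led the forecaster to place the saddle point early to middling, with the forming bond to O6 still long and gold already sliding onto C5.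

OrbMol v2 approximates ωB97M-V/def2-TZVPD; a small network taught at this level on like steps corrected its electronic energies. Energies come first in this answer. Barriers count from the starting form, as gas-phase electronic energy. The step demands a climb of 6.9 kcal/mol to the saddle point. The barrier comes from a single initial conformer. The guess of 9.0 kcal/mol for the barrier proved 2.1 kcal/mol too high. Counted from the start, the final form is 6.7 kcal/mol lower, which leaves 13.6 kcal/mol for the reverse step. The guess of -16.0 kcal/mol for end minus start came out 9.3 kcal/mol too low.

Geometry then traces the bond changes. C1-O6 is 2.09 Å in the transition structure and 1.48 Å at the end, and the guess for C1-O6 in the transition structure, 2.10 Å, was 0.01 Å too long. Au8-C1 is 2.27 Å at the start, 2.60 Å at the saddle point and 2.91 Å at the end, and for Au8-C1 at the saddle the guess, 2.60 Å, equals what was computed. Au8-C5 passes from 2.21 Å through 2.11 Å in the transition structure to 2.05 Å, while the angle C3-Au8-C5 passes from 176° at the transition state to 173° at the end. C5-C1 comes to 1.25 Å at the saddle point, against 1.22 Å at the start and 1.31 Å at the end. At the start O6-C2 is 1.22 Å, at the saddle point 1.24 Å, at the end 1.29 Å. H4···O7 is 1.9 Å at the start, 1.8 Å at the saddle and 1.8 Å at the end.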